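Both reactants, `O=[C:5]1[CH:8]=[C:1](c2ccncc2)[C@@H:3]1F` and `O=[C:5]1[CH:8]=[C:1](C(=O)C(F)(F)F)[C@H:3]1F`, are four-membered rings that hold a ketone and a fluorine on neighbouring ring carbons. C5 is the carbonyl carbon, C3 bears the fluorine, and C8 and C1 are the two carbons of the ring double bond. The 4-pyridyl member opens as `O=[C:5]1[CH:8]=[C:1](c2ccncc2)[C@@H:3]1F>>O=[C:5]=[CH:8]/[C:1](c1ccncc1)=[CH:3]\F`, and the trifluoroacetyl member opens as `O=C(C(F)(F)F)[C:1]1=[CH:8][C:5](=O)[C@@H:3]1F>>O=C(C(F)(F)F)/[C:1]([CH:8]=[C:5]=O)=[CH:3]/F`. In both, C5-C3 breaks, C5-C8 rises to a double bond, C1-C3 rises to a double bond and C8-C1 drops to a single bond, leaving an open-chain ketene with the fluorine on C3 at the end of the chain. The two members differ at one position only, the group on C1: a 4-pyridyl group in one, a trifluoroacetyl group in the other. C1 is joined to C3, one end of the breaking bond. The varied group thus stands next to an atom that loses a bond.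

From the structures one would expect the breaking sigma bond to donate electron density into the pi system as the new double bond develops. A pi acceptor on C1 should stabilize that donation. The forecaster judged the 4-pyridyl group to be a modest acceptor that would gain little on going to the transition state. The forecaster reasoned that the trifluoroacetyl group would pull much harder on the developing pi system and would favour the transition state over the reactant. The forecaster concluded that the trifluoroacetyl member would have the lower barrier, and it guessed a size for the gap between the two.

The level is ωB97M-V/def2-TZVP//B3LYP-D3(BJ)/def2-SVP in the gas phase and the energies are given in electronic energy, unless something else is named; a barrier is counted from the reactant at its lowest located minimum. The blind forecast that the trifluoroacetyl member would have the lower barrier holds: the barrier in electronic energy above the reactant at its lowest located minimum at ωB97M-V/def2-TZVP//B3LYP-D3(BJ)/def2-SVP in the gas phase for the 4-pyridyl member, 36.9 kcal/mol, is higher than that for the trifluoroacetyl member, 35.6 kcal/mol. On the size of the gap, the blind forecast of 2.0 kcal/mol for the gap by which the trifluoroacetyl member would lie below the other, both barriers taken in electronic energy above the reactant at its lowest located minimum at ωB97M-V/def2-TZVP//B3LYP-D3(BJ)/def2-SVP in the gas phase, came out 0.7 kcal/mol too large, which counts as a hit. In the calculation, the barrier in electronic energy above the reactant at its lowest located minimum at ωB97M-V/def2-TZVP//B3LYP-D3(BJ)/def2-SVP in the gas phase of the trifluoroacetyl member lies 1.3 kcal/mol below that of the 4-pyridyl member. For the same two opening steps, the barrier in electronic energy above the reactant at its lowest located minimum at B3LYP-D3(BJ)/def2-SVP in the gas phase for the trifluoroacetyl member, 31.5 kcal/mol, is lower than that for the 4-pyridyl member, 33.8 kcal/mol. At the end of the step, with the ring gone and the ketene in place, the reaction energy in electronic energy between the separate, relaxed molecules of the two sides at ωB97M-V/def2-TZVP//B3LYP-D3(BJ)/def2-SVP in the gas phase for the 4-pyridyl member, -1.3 kcal/mol, is higher than that for the trifluoroacetyl member, -10.8 kcal/mol.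

Now the transition states. The bond that breaks has two ends, and each can be asked about in turn. By bond order is meant the Wiberg bond order in the IAO basis, by charge the IAO charge, at B3LYP-D3(BJ)/def2-SVP. The transition state is central in both members. At C5, the end of the breaking bond that carries the oxygen, the charge on C5 at the transition state of the 4-pyridyl member, 0.40 e, and that at the transition state of the trifluoroacetyl member, 0.39 e, are about the same. At C3, the end that carries the fluorine and stands next to the varied group, the charge on C3 at the transition state of the 4-pyridyl member, 0.06 e, is more negative than that at the transition state of the trifluoroacetyl member, 0.10 e.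

Does the charge on that carbon go along with the barrier in this pair?

In this pair the lower barrier in electronic energy above the reactant at its lowest located minimum at ωB97M-V/def2-TZVP//B3LYP-D3(BJ)/def2-SVP in the gas phase goes with the more positive charge on C3 at the transition state.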